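In `C=[CH:8][O:2][C:6](O)(O)[O:3]C>>O[C:6](O)=[O:2].C=[CH:8][O:3]C` you have one bond to make, C8-O3, and two to break, C8-O2 and C6-O3. What is called its class here: steps of two public data sets, computed anew, whose bonds form, break and change in order between the same elements and in the same pattern as this one's. What are you looking at on the left? A single molecule, `C=[CH:8][O:2][C:6](O)(O)[O:3]C`, built round C6. This carbon bears four oxygens: two hydroxyl groups, O2 and O3. O2 links C6 to C8, and C8 is the inner carbon of a vinyl group, carrying one hydrogen and double-bonded to a methylene end. O3 links C6 to a methyl group. So O2 and O3 each have two single bonds to carbon.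

Where does C8 go? Across to O3: the new bond C8-O3 forms, C8-O2 breaks, and the vinyl group changes its oxygen. What happens at C6? C6-O3 breaks, and O3 leaves with its methyl group. And O2? It now has C6 as its one neighbour, and C6-O2 rises to a double bond.

How many atoms take part? Four: C8, O2, C6 and O3, and at the saddle point these reacting atoms form a ring of four atoms. The two hydroxyl groups on C6, the methyl group on O3 and the methylene end of the vinyl group stand outside that ring.

What comes off is two molecules: `[O:2]=[C:6](O)O`, carbonic acid, with C6 now bearing O2 as a carbonyl oxygen beside its two hydroxyl groups, and `C=[CH:8][O:3]C`, methyl vinyl ether, with O3 now bearing the vinyl group and the methyl group.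

Counted from the minimum at the reactant end of the path: electronic energies, gas phase, geometries from B3LYP-D3(BJ)/def2-SVP throughout. -0.1 kcal/mol: by so much this step's barrier moves from B3LYP/def2-SVP, 57.3 kcal/mol, to B3LYP-D3(BJ)/def2-SVP, 57.2 kcal/mol. Of its class 112 steps are computed alike: for them that move has a median of -0.7 kcal/mol, and eight of ten lie between -1.5 kcal/mol and -0.1 kcal/mol: this step lies at the upper edge of that span. The barrier at B3LYP/def2-SVP with the class's median added came within 0.8 kcal/mol of the barrier at B3LYP-D3(BJ)/def2-SVP in eight of ten or more of these steps: allow for as much on a next step of the class. For this step the sum is 56.6 kcal/mol and the barrier at B3LYP-D3(BJ)/def2-SVP 57.2 kcal/mol: 0.6 kcal/mol apart, within the allowance; without the median added the miss is 0.1 kcal/mol; this step is itself among the 112 steps counted.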